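`CS[C:1](=[S:7])[O:2][C@H:9](C#N)[CH3:6]>>CS[C:1]([SH:7])=[O:2].N#C[CH:9]=[CH2:6]`

As drawn, the starting material is a dithiocarbonate ester: a thiocarbonyl carbon bearing a methylthio group and an oxygen, and that oxygen carries a secondary carbon with a cyano group and a methyl group. The products are a thiol acid derivative with a carbonyl group and an alkene bearing the cyano group. H6-S7 forms; H6-C6 and C9-O2 break. The reacting atoms form a ring of six atoms at the transition state. In the calculation, the product end of the path is one complex in which the product molecules lie side by side.

Reactant end of the path, transition state, product end: in that order, the Wiberg orders (IAO basis, at B3LYP-D3(BJ)/def2-SVP) of the bonds that change: H6-S7 0.00, 0.28, 0.97; H6-C6 0.96, 0.64, 0.00; C9-O2 0.89, 0.33, 0.00; C6-C9 1.00, 1.26, 1.88; O2-C1 1.10, 1.46, 1.81; C1-S7 1.65, 1.31, 1.02.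

C9-O2 joins the ester oxygen to the carbon that holds the cyano group, and H6-S7 joins a methyl hydrogen to the thiocarbonyl sulfur. For these bonds the computed orders show that of the bonds that form or break, C9-O2, which breaks, has come furthest at the transition state, 63% of its change in bond order, and H6-S7, which forms, least, 29%.

Again reactant end, transition state, product end of the path: the named atoms' IAO charges, at B3LYP-D3(BJ)/def2-SVP, in e: H6 0.14, 0.17, 0.11; C6 -0.39, -0.39, -0.22; C9 0.08, 0.02, -0.18; O2 -0.31, -0.41, -0.39; C1 -0.01, 0.07, 0.14; S7 -0.14, -0.14, -0.01.

O2 is the bridging oxygen, sitting between the thiocarbonyl carbon C1 and the cyano-bearing carbon C9. By the computed charges, on the way to the transition state O2 has become more negative by 0.10 e: the largest such shift among the named atoms. Taken together, the named atoms bear more charge, whatever its sign, at the transition state than at either end of the path. The larger part of the shift in charge on the named atoms takes place after the transition state.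

Two of the changing bonds end at O2, one to each carbon neighbour. Reactant end of the path, transition state, product end: in that order, the sum of the Wiberg orders of the changing bonds that end at one atom: O2 (C9-O2 and O2-C1): 1.99, 1.79, 1.81, the transition state's neither the lowest nor the highest of the three by as much as 0.10.

For this transfer of the methyl hydrogen H6 to sulfur with release of the alkene, the calculation gives a barrier of 44.0 kcal/mol in electronic energy above the reactant at its lowest located minimum at ωB97M-V/def2-TZVP//B3LYP-D3(BJ)/def2-SVP in the gas phase.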